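Student: Can you walk me through what happens when this borane meets this alkyne?

Tutor: Gladly, and we start from the drawing. Here is the step: `Clc1cccc([C:9]#[CH:5])c1.C[BH:3]C>>C[B:3](C)[C:9](c1cccc(Cl)c1)=[CH2:5]`. Read the left side atom by atom. The alkyne carbon C9 is the inner one: it carries the benzene ring, and that ring has a chlorine in the meta position to C9. The other alkyne carbon, C5, is the terminal one and carries a hydrogen of its own. On the other partner, B3 carries two methyl groups and the hydrogen H3. Now read the right side. B3 is bonded to C9, so the carbon that bears the ring also bears the boron. The former H3 is bonded to C5, which now has two hydrogens, and C5 and C9 are joined by a double bond where the left side shows a triple bond. That gives us the list of bonds to watch: C9-B3 forms, C5-H3 forms, and B3-H3 breaks. The two methyl groups, the ring and the chlorine keep their bonds as drawn. As drawn, from left to right, this step is a hydroboration of an alkyne by a free monomeric borane, boron and hydrogen adding to one side over four centres.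

Two conventions come in here. The level is B3LYP-D3(BJ)/def2-SVP in the gas phase, the energies are given in electronic energy and a barrier is counted from the complex of the two partners, unless something else is named. Also, the bond orders are of Wiberg's kind, in the IAO basis.

Look at C9-B3, C5-H3 and B3-H3 on the climb. 24% into the stretch of the path in which the bonds change, the electronic energy at B3LYP-D3(BJ)/def2-SVP in the gas phase stands at 6.1 kcal/mol above the complex of the two partners; C9-B3 is 2.06 Å long (bond order 0.30), C5-H3 is 2.07 Å long (0.04), B3-H3 is 1.23 Å long (0.86).

Where does the transition state lie? 42% of the stretch of the path in which the bonds change lies before the transition state.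

What do the same three bonds look like there? 42% into the stretch of the path in which the bonds change, the electronic energy at B3LYP-D3(BJ)/def2-SVP in the gas phase stands at 7.9 kcal/mol above the complex of the two partners; C9-B3 is 1.80 Å long (bond order 0.51), C5-H3 is 1.75 Å long (0.16), B3-H3 is 1.26 Å long (0.71).

How high is the barrier? The calculation finds a barrier that comes to 7.9 kcal/mol in electronic energy above the complex of the two partners at B3LYP-D3(BJ)/def2-SVP in the gas phase, and right beside it stands a barrier that comes to 8.3 kcal/mol in electronic energy above the complex of the two partners at ωB97M-V/def2-TZVP//B3LYP-D3(BJ)/def2-SVP in the gas phase.

Is the transition state early or late by the bond orders? Early or late is judged here by the bond orders: on average the three forming and breaking bonds have come 30% of their way at the transition state (early under 40%, late over 60%), which makes it early; the place on the way, in per cent of the stretch, is a second measure.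

Now keep your eye on H3, bonded to B3 in the reactant and to C5 in the product. 97% into the stretch of the path in which the bonds change, the electronic energy at B3LYP-D3(BJ)/def2-SVP in the gas phase stands at 27.3 kcal/mol below the complex of the two partners; C9-B3 is 1.56 Å long (bond order 0.91), C5-H3 is 1.11 Å long (0.92), B3-H3 is 2.18 Å long (0.03). The path goes on beyond the point at 97% of that stretch: the energy there is still 18.2 kcal/mol above the minimum at the product end of the path. The step as a whole carries a reaction energy that comes to -45.5 kcal/mol in electronic energy between the minima at the two ends of the path at B3LYP-D3(BJ)/def2-SVP in the gas phase.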